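What sits on the atoms that will react? The step as drawn is `CC(C)/[CH:5]=[S+:9]/[O-:4].c1coc(C[C:3]#[CH:7])n1>>CC(C)[C@H:5]1[S:9][O:4][CH:7]=[C:3]1Cc1ncco1`. C5 carries an isopropyl group and one hydrogen, and it is double-bonded to S9. S9 bears a formal positive charge and holds O4, which bears a formal negative charge. C3 is the internal alkyne carbon and carries a methylene group bonded to the oxazole ring. C7 is the terminal alkyne carbon and carries one hydrogen.

Which bonds must change? Two bonds form: C5-C3 and O4-C7. C5-S9 drops to a single bond, and the triple bond C3-C7 drops to a double bond. The product ring holds five atoms: C5, S9, O4, C7 and C3.

The step drawn here, read from left to right, is a 1,3-dipolar cycloaddition of a sulfine (a thiocarbonyl oxide) to an alkyne.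

How high should the climb be? The forecaster reasoned that the alkyne carried only an alkyl-type substituent, so no strong matching of the partners should lower the barrier. The forecaster expected the isopropyl group and the oxazolylmethyl group to meet across the forming carbon-carbon bond and raise the barrier. The forecaster thought distortion of the sulfine would be cheap. It reasoned that the bending of the alkyne would be the main cost.

And how far down should the step go? The forecaster reasoned that two pi bonds would give way to two new sigma bonds. It thought the carbon-sulfur pi bond of the sulfine was a weak one. It judged the five-membered ring to add a small cost and expected the exchange to release energy.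

So how high is the barrier? What follows is electronic energy at ωB97M-V/def2-TZVP on geometries from B3LYP-D3(BJ)/def2-SVP in the gas phase wherever nothing else is named, with each barrier counted from the separated molecules. For this step the calculation gives a barrier of 21.0 kcal/mol in electronic energy above the separated molecules at ωB97M-V/def2-TZVP//B3LYP-D3(BJ)/def2-SVP in the gas phase. The blind forecast of 23.0 kcal/mol for the barrier in electronic energy above the separated molecules at ωB97M-V/def2-TZVP//B3LYP-D3(BJ)/def2-SVP in the gas phase came out 2.0 kcal/mol too high, which counts as a hit.

Does the starting point of the count matter? The two partners can also meet before they react. The same saddle point then has a barrier of 26.7 kcal/mol in electronic energy above the complex of the two partners at ωB97M-V/def2-TZVP//B3LYP-D3(BJ)/def2-SVP in the gas phase. The level that made the geometries also measures the distance between these two zeros. Counted from the complex of the two partners the barrier in electronic energy at B3LYP-D3(BJ)/def2-SVP in the gas phase is 9.8 kcal/mol higher than counted from the separated molecules. The depth of the complex is no sharp number here: in a double-zeta basis close partners borrow each other's basis functions, and that lowers both the complex and the transition state by a few kcal/mol against the separated molecules.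

What do other levels make of the same structures? Keeping the structures of the saddle point and of the minima on both sides as B3LYP-D3(BJ)/def2-SVP gave them, the barrier in electronic energy above the separated molecules in the gas phase is 9.7 kcal/mol at B3LYP-D3(BJ)/def2-SVP, 18.9 kcal/mol at B3LYP-D3(BJ)/def2-TZVP, 15.4 kcal/mol at M06-2X/6-311+G(d,p) and 21.0 kcal/mol at ωB97M-V/def2-TZVP. Going from B3LYP-D3(BJ)/def2-SVP to B3LYP-D3(BJ)/def2-TZVP//B3LYP-D3(BJ)/def2-SVP, in electronic energy in the gas phase, raises the barrier, counted from the separated molecules, by 9.2 kcal/mol. Likewise, going from B3LYP-D3(BJ)/def2-SVP to M06-2X/6-311+G(d,p)//B3LYP-D3(BJ)/def2-SVP, in electronic energy in the gas phase, raises the barrier, counted from the separated molecules, by 5.7 kcal/mol.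

Where does the step lead? The overall change has a reaction energy of -54.7 kcal/mol in electronic energy between the separate, relaxed molecules of the two sides at ωB97M-V/def2-TZVP//B3LYP-D3(BJ)/def2-SVP in the gas phase. The blind forecast of -35.0 kcal/mol for the reaction energy in electronic energy between the separate, relaxed molecules of the two sides at ωB97M-V/def2-TZVP//B3LYP-D3(BJ)/def2-SVP in the gas phase came out 19.7 kcal/mol too high. The two minima show a reaction energy of -49.0 kcal/mol in electronic energy between the minima at the two ends of the path at ωB97M-V/def2-TZVP//B3LYP-D3(BJ)/def2-SVP in the gas phase. They also show a reaction energy of -59.1 kcal/mol in electronic energy between the minima at the two ends of the path at B3LYP-D3(BJ)/def2-SVP in the gas phase.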